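`O=C1N(C2CC2)C(=O)[CH:8]=[CH:4]1.C[C:7](=[O:1])[O:10][OH:5]`

Each of the carbons C4 and C8 carries one hydrogen and a carbonyl group, and the two are joined by a double bond. Both carbonyl carbons are bound to one nitrogen, which bears a cyclopropyl group, and the ring so closed has five members. The partner is a peracid: C7 bears a methyl group, has a double bond to O1 and a single bond to O10, and O10 is joined to O5, which carries H5. The step as drawn is `O=C1N(C2CC2)C(=O)[CH:8]=[CH:4]1.C[C:7](=[O:1])[O:10][OH:5]>>O=C1N(C2CC2)C(=O)[C@H:8]2[C@@H:4]1[O:5]2.C[C:7]([OH:1])=[O:10]`. The step drawn here, read from left to right, is an epoxidation of an alkene by a peracid (the Prilezhaev reaction).

Which bonds must change can be read from the two sides. C4-O5 and C8-O5 form. H5-O1 forms as well, while O5-H5 and O5-O10 break. C4-C8 drops to a single bond, C7-O1 drops to a single bond, and O10-C7 rises to a double bond.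

From these structures one would expect the two carbonyl groups to drain the double bond of the electron density that the peroxide oxygen needs. The forecaster reasoned that this should raise the barrier clearly above that of a plain alkene. It expected O5-O10 to stretch and C4-O5 to form while H5 stayed on O5. The forecaster thought that H5 would hop to O1 only once the oxygen had been transferred. The forecaster concluded that C4-O5 would lead and H5-O1 would trail. It reasoned that the path would run in two stages, oxygen transfer and then proton relay. The forecaster judged that the drained alkene would place the transition state in a central position.

To follow the bonds along the path, two conventions are needed. What follows is electronic energy at B3LYP-D3(BJ)/def2-SVP in the gas phase, with each barrier counted from the complex of the two partners, wherever nothing else is named. Bond orders are Wiberg bond orders in the IAO basis and charges are IAO charges.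

Where on the path does the transition state lie? The transition state is reached at 40% of the stretch of the path in which the bonds change. Around O5 and H5, at 40% of the stretch of the path in which the bonds change, the electronic energy at B3LYP-D3(BJ)/def2-SVP in the gas phase is 26.8 kcal/mol above the complex of the two partners, with C4-O5 at 2.19 Å (bond order 0.29), C8-O5 at 1.85 Å (0.44), H5-O1 at 1.53 Å (0.19), O5-H5 at 1.03 Å (0.67), O5-O10 at 1.85 Å (0.50). The blind forecast that the transition state would be central does not hold: judged by how far the bond changes have come at the transition state, 32% on average (under 40% early, over 60% late), the transition state is early; the per cent of the stretch says where it lies on the way, which is another measure.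

How high is the climb to that point? The calculation gives a barrier that comes to 37.4 kcal/mol above the complex of the two partners, in electronic energy at ωB97M-V/def2-TZVP//B3LYP-D3(BJ)/def2-SVP in the gas phase. The path itself carries a barrier that comes to 26.8 kcal/mol above the complex of the two partners, in electronic energy at B3LYP-D3(BJ)/def2-SVP in the gas phase. The blind forecast of 24.0 kcal/mol for the barrier in electronic energy above the complex of the two partners at B3LYP-D3(BJ)/def2-SVP in the gas phase came out 2.8 kcal/mol too low.

Do the bonds change together or one after the other? Along the path C8-O5 changes before C4-O5, and along the path O5-O10 changes before H5-O1. The blind forecast that C4-O5 would change before H5-O1 along the path has the numbers leaning for it: the bond orders at the transition state put C4-O5 ahead, though it does not lead by enough on every measure for a firm call. For the form of the path as a whole, the forecast that the path would run in two stages does not hold: the path has a single stage.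

The bonds to look at now are C4-O5 and O5-O10. For these two, at 96% of the stretch of the path in which the bonds change, the electronic energy at B3LYP-D3(BJ)/def2-SVP in the gas phase is 20.0 kcal/mol below the complex of the two partners, with C4-O5 at 1.67 Å (bond order 0.81), C8-O5 at 1.41 Å (0.94), H5-O1 at 0.99 Å (0.72), O5-H5 at 1.63 Å (0.13), O5-O10 at 2.33 Å (0.03).

From the point at 96% of that stretch the energy has 22.7 kcal/mol yet to fall to the minimum at the product end of the path. The step as a whole carries a reaction energy of -42.7 kcal/mol between the minima at the two ends of the path, in electronic energy at B3LYP-D3(BJ)/def2-SVP in the gas phase.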